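Which bonds have to be made and broken in `N#CC[N:5]=[N+:4]=[N-:9].CC(=O)[C:1]#[CH:6]>>CC(=O)[c:1]1[n:5](CC#N)[n:4][n:9][cH:6]1`: N5-C1 and N9-C6, and what of N4-N9 and C1-C6? As drawn, from left to right, this step is a 1,3-dipolar cycloaddition of an azide to an alkyne. Start with the two molecules, and you will find the answer in how they are drawn. The azide `N#CC[N:5]=[N+:4]=[N-:9]` holds a chain of three nitrogens. N5 is the end that carries a cyanomethyl group, a methylene with a cyano group on it, and it is double-bonded to N4. N4 stands in the middle of the chain with a formal plus charge. N9 is the free terminal atom, double-bonded to N4, with a formal minus charge. Now the partner: `[CH:6]#[C:1]C(C)=O` is a terminal alkyne, and its triple bond is C1-C6. C1 carries an acetyl group, a carbonyl with a methyl on it, and C6 carries a hydrogen. What meets what? N5 pairs with C1, the carbon that bears the acetyl group, in the new bond N5-C1. N9 pairs with C6, the carbon that bears the hydrogen, in the new bond N9-C6. The two ends of the azide chain thus reach the two ends of the triple bond. Does anything break? Two bonds form and none is lost outright: C1-C6, a triple bond in the alkyne, and N4-N9, a double bond in the azide as drawn, both end up as ring bonds. And what is new in the product `CC(=O)[c:1]1[cH:6][n:9][n:4][n:5]1CC#N`? You now have a five-membered triazole ring, with the cyanomethyl group on N5 and the acetyl group on C1, two neighbouring ring atoms, while C6 keeps its hydrogen. On geometries from B3LYP-D3(BJ)/def2-SVP throughout: electronic energies in the gas phase, with barriers from the separated molecules. This step's barrier is 7.7 kcal/mol at B3LYP-D3(BJ)/def2-SVP and 12.4 kcal/mol at B3LYP-D3(BJ)/def2-TZVP: it moves by +4.7 kcal/mol. Eight of ten of the 125 steps of its class computed alike show a move between +3.0 kcal/mol and +4.8 kcal/mol, with a median of +3.6 kcal/mol: this step lies inside that span. What to allow for on a next step of this class computed alike: 1.2 kcal/mol around the barrier at B3LYP-D3(BJ)/def2-SVP with the class's median added, as in eight of ten or more of these steps. Held against this step: the sum, 11.3 kcal/mol, lies 1.1 kcal/mol from the barrier at B3LYP-D3(BJ)/def2-TZVP, 12.4 kcal/mol: inside the allowance.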